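The bonds to be made and broken in `C#[C:9][CH2:2][NH:6][C:4](=O)OO>>[NH:6]=[CH2:2].C#[C:9][C:4](=O)OO` are these: C4-C9 forms, C2-C9 breaks, N6-C4 breaks, and C2-N6 rises to a double bond.

Read along the chain of the reactant `C#[C:9][CH2:2][NH:6][C:4](=O)OO`. C9, the inner carbon of the triple bond, is joined to C2, C2 is joined to N6, and N6 is joined to C4, the carbonyl carbon. C9 thus exchanges its partner C2 for C4. The atoms C2 and N6 leave as `C=N`, while C9 and C4 end up bonded to each other in `C#CC(=O)OO`. At the saddle point the reacting atoms form a ring of four atoms.

Where do the structures come from? The saddle point and the minima on both sides were optimised at B3LYP-D3(BJ)/def2-SVP. Every other level here is a single point on those structures.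

How high is the barrier at the level of the optimisation? Barriers are counted from the minimum at the reactant end of the path; unless something else is named they are given in electronic energy, in the gas phase, at B3LYP-D3(BJ)/def2-SVP. The step has a barrier in electronic energy above the minimum at the reactant end of the path at B3LYP-D3(BJ)/def2-SVP in the gas phase that comes to 96.8 kcal/mol.

What do the two single points give for that barrier? The first gives a barrier in electronic energy above the minimum at the reactant end of the path at M06-2X/def2-TZVP//B3LYP-D3(BJ)/def2-SVP in the gas phase that comes to 98.6 kcal/mol. The second gives a barrier in electronic energy above the minimum at the reactant end of the path at ωB97M-V/def2-TZVP//B3LYP-D3(BJ)/def2-SVP in the gas phase that comes to 97.7 kcal/mol.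

And what separates the two ends of the path, where the reactant has become two molecules? The calculation puts the step at a reaction energy of 32.8 kcal/mol in electronic energy between the minima at the two ends of the path at B3LYP-D3(BJ)/def2-SVP in the gas phase. Next comes a reaction energy of 34.3 kcal/mol in electronic energy between the minima at the two ends of the path at M06-2X/def2-TZVP//B3LYP-D3(BJ)/def2-SVP in the gas phase. The remaining single point yields a reaction energy of 32.6 kcal/mol in electronic energy between the minima at the two ends of the path at ωB97M-V/def2-TZVP//B3LYP-D3(BJ)/def2-SVP in the gas phase.

How large is the shift of the barrier at each single point, set against the level of the optimisation? For the first of them, in electronic energy in the gas phase, the change from B3LYP-D3(BJ)/def2-SVP to M06-2X/def2-TZVP//B3LYP-D3(BJ)/def2-SVP raises the barrier, counted from the minimum at the reactant end of the path, by 1.9 kcal/mol. For the second, in electronic energy in the gas phase, the change from B3LYP-D3(BJ)/def2-SVP to ωB97M-V/def2-TZVP//B3LYP-D3(BJ)/def2-SVP moves the barrier, counted from the minimum at the reactant end of the path, by 0.9 kcal/mol, which counts as about the same.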